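Student: When a paper quotes the barrier of this rearrangement, which number is actually meant?

Tutor: Let us look at the molecule before any number. In `CCC[C:9]([CH2:2][O:3][CH:1]=[CH2:4])=[CH2:6]` the oxygen O3 carries a vinyl group, C1 and C4, on one side and the methylene C2 on the other. C2 is bonded to C9, which bears a propyl chain and a terminal methylene, C6. Going to `CCC[C:9](=[CH2:2])[CH2:6][CH2:4][CH:1]=[O:3]`, C4-C6 forms and O3-C2 breaks. C1-O3 rises to a double bond, giving an aldehyde, and C2-C9 rises to a double bond. C4-C1 drops to a single bond, and C9-C6 drops to a single bond. At the transition state the reacting atoms form a ring of six atoms, in a boat shape.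

How high is this saddle point, and how does the answer depend on what we choose to count? A convention is needed: what follows is electronic energy at ωB97M-V/def2-TZVP on geometries from B3LYP-D3(BJ)/def2-SVP in the gas phase wherever nothing else is named, with each barrier counted from the reactant at its lowest located minimum. In that convention the calculation finds a barrier of 37.8 kcal/mol in electronic energy above the reactant at its lowest located minimum at ωB97M-V/def2-TZVP//B3LYP-D3(BJ)/def2-SVP in the gas phase.

Now we turn to the other kinds of energy. Adding zero-point energy leads to a barrier of 36.0 kcal/mol in electronic energy with zero-point energy above the reactant at its lowest located minimum at ωB97M-V/def2-TZVP//B3LYP-D3(BJ)/def2-SVP in the gas phase. Next comes a barrier of 35.7 kcal/mol in enthalpy above the reactant at its lowest located minimum at ωB97M-V/def2-TZVP//B3LYP-D3(BJ)/def2-SVP in the gas phase. The harmonic treatment then yields a barrier of 36.2 kcal/mol in free energy (harmonic, 1 atm) above the reactant at its lowest located minimum at ωB97M-V/def2-TZVP//B3LYP-D3(BJ)/def2-SVP in the gas phase. What happens when the low modes are handled after Grimme? The computed result is a barrier of 36.3 kcal/mol in free energy (low modes after Grimme, 1 atm) above the reactant at its lowest located minimum at ωB97M-V/def2-TZVP//B3LYP-D3(BJ)/def2-SVP in the gas phase.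

The standard state of a free energy for dissolved species is a fixed reference concentration of each species, in place of the fixed reference pressure used for a gas. With that change of reference we have a barrier of 36.3 kcal/mol in free energy (low modes after Grimme, 1 M) above the reactant at its lowest located minimum at ωB97M-V/def2-TZVP//B3LYP-D3(BJ)/def2-SVP in the gas phase.

What do other levels make of the same geometries? Set side by side, the barrier in electronic energy above the reactant at its lowest located minimum in the gas phase, always with the saddle point and the minima on both sides as optimised at B3LYP-D3(BJ)/def2-SVP, comes to 32.6 kcal/mol at B3LYP-D3(BJ)/def2-SVP, 30.5 kcal/mol at B3LYP-D3(BJ)/def2-TZVP, 39.3 kcal/mol at M06-2X/def2-TZVP, 37.8 kcal/mol at ωB97X-D/def2-TZVP and 37.8 kcal/mol at ωB97M-V/def2-TZVP. Against the level of the geometry itself, going from B3LYP-D3(BJ)/def2-SVP to B3LYP-D3(BJ)/def2-TZVP//B3LYP-D3(BJ)/def2-SVP, in electronic energy in the gas phase, lowers the barrier, counted from the reactant at its lowest located minimum, by 2.1 kcal/mol. By contrast, going from B3LYP-D3(BJ)/def2-SVP to M06-2X/def2-TZVP//B3LYP-D3(BJ)/def2-SVP, in electronic energy in the gas phase, raises the barrier, counted from the reactant at its lowest located minimum, by 6.7 kcal/mol. Likewise, going from B3LYP-D3(BJ)/def2-SVP to ωB97X-D/def2-TZVP//B3LYP-D3(BJ)/def2-SVP, in electronic energy in the gas phase, raises the barrier, counted from the reactant at its lowest located minimum, by 5.3 kcal/mol.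

Finally, what does a surrounding medium do? For acetonitrile, going from the gas phase to a conductor-like polarizable continuum model of acetonitrile at B3LYP-D3(BJ)/def2-SVP, in electronic energy, lowers the barrier, counted from the reactant at its lowest located minimum, by 1.5 kcal/mol, and going from the gas phase to the SMD (solvation model based on density) continuum model of acetonitrile at B3LYP-D3(BJ)/def2-SVP, in electronic energy, lowers the barrier, counted from the reactant at its lowest located minimum, by 1.6 kcal/mol. For toluene, going from the gas phase to a conductor-like polarizable continuum model of toluene at B3LYP-D3(BJ)/def2-SVP, in electronic energy, moves the barrier, counted from the reactant at its lowest located minimum, by 0.8 kcal/mol, which counts as about the same. With the other model of toluene, going from the gas phase to the SMD (solvation model based on density) continuum model of toluene at B3LYP-D3(BJ)/def2-SVP, in electronic energy, lowers the barrier, counted from the reactant at its lowest located minimum, by 1.2 kcal/mol.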